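Start with me at the reactant end of the path, before any bond has started to change, and keep the step as drawn in front of you: `COC(=O)O[C@@H:1]1[CH2:7][N:6](C)[C:5]1=O>>COC(=O)O[CH:1]=[CH2:7].C[N:6]=[C:5]=O`. As drawn, from left to right, this step is a [2+2] cycloreversion of a beta-lactam to an alkene and an isocyanate.

What are you looking at on the left? The reactant `COC(=O)O[C@@H:1]1[CH2:7][N:6](C)[C:5]1=O` is one molecule, and its core is a ring of four atoms: three carbons and one nitrogen. Walk round that ring by its labels. C1 is joined to C7, C7 to N6, N6 to C5, and C5 back to C1.

What does each of these atoms carry? C1 bears one hydrogen and a methyl carbonate group, attached through an oxygen, and it is a stereocentre as drawn. C7 next door is a plain methylene carbon with two hydrogens. N6 bears a methyl group. C5 is the carbonyl carbon of the lactam, with its oxygen doubly bound, and it stands between N6 and C1. The carbonate group therefore sits on the ring carbon next to the carbonyl carbon, and the methyl group sits on the ring nitrogen.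

Now look to the right of the arrow. The alkene `[CH2:7]=[CH:1]OC(=O)OC` holds C1 and C7, and the isocyanate `C[N:6]=[C:5]=O` holds N6 and C5. Which bonds have to go to part those two pairs? C1-C5 breaks, and C7-N6 breaks. These two bonds lie on opposite edges of the ring and share no atom. What happens to the other two edges? C1-C7 rises to a double bond, and N6-C5 rises to a double bond. No bond appears between atoms that were apart in the reactant.

What rides along unchanged? The carbonate group stays on C1, which keeps its hydrogen and is a stereocentre no longer; C7 becomes the methylene end of the alkene. The methyl group stays on N6, and C5 keeps its oxygen, which leaves C5 doubly bound on both sides in the isocyanate.

That gives you one molecule going in, two coming out, and two breaking bonds to watch. How far have those two bonds come at the saddle point, and where does this step stand among its like?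

At B3LYP-D3(BJ)/def2-SVP in the gas phase: electronic energies, counted from the minimum at the reactant end of the path; a bond's progress is the share made of its change in Wiberg bond order between the path's two ends. 59.9 kcal/mol is the barrier, +9.6 kcal/mol the reaction energy. At the saddle point C1-C5 measures 1.81 Å (bond order 0.52) and C7-N6 measures 2.30 Å (bond order 0.25). The 34 steps of its class, computed alike, have a median of 66% for how far the two breaking bonds have come at the saddle point, and eight of ten lie between 55% and 66%; here it is 58% on the mean: this step lies inside that span. Cut in two at their median reaction energy, +13.8 kcal/mol, these steps part so: the less uphill half has its saddle points at a median of 62%, the other half at 66%: in this class the two halves do not part clearly; this step is of the less uphill half. Three classes, computed alike and ordered by their median reaction energies, each with that median and, behind it, the median of how far the bonds have come at its saddle points: 165 steps of the kind a Curtius rearrangement: -47.7 kcal/mol, 35%; 174 steps of the kind a 6 pi electrocyclic ring closure: -22.7 kcal/mol, 40%; this step's own class, 34 steps: +13.8 kcal/mol, 66%. In 0 of every 100 steps of this step's class the bond that stands in C1-C5's place is further along at the saddle point than the one in C7-N6's, in 94 the other way round; in 6 the two are level or no call can be made; in this step C7-N6 is the further along. At the more reliable ωB97M-V/def2-TZVP the median reaction energy for the Curtius rearrangement would be about -56 kcal/mol in place of -47.7 kcal/mol.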